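The forecaster's first thought went to the drawn step itself, `CC(C)/[CH:9]=[S+:5]/[O-:8].CC[C:4](C)=[CH2:3]>>CC[C@@:4]1(C)[O:8][S:5][C@H:9](C(C)C)[CH2:3]1`. The step drawn here, read from left to right, is a 1,3-dipolar cycloaddition of a sulfine (a thiocarbonyl oxide) to an alkene. Partner A is `CC(C)/[CH:9]=[S+:5]/[O-:8]`, which bears S5, O8 and C9, and partner B is `[CH2:3]=[C:4](C)CC`, which bears C3 and C4. As drawn, C9 carries an isopropyl group and is doubly bonded to S5, which bears O8; S5 has a formal positive charge and O8 a formal negative one. In partner B, C3 is a methylene end and C4 carries a methyl and an ethyl group. Two bonds form, C9-C3 and O8-C4, and they close a five-membered ring of C3, C4, O8, S5 and C9. In the same step C9-S5 and C3-C4 each drop to a single bond.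

The forecaster reasoned that O8-C4 would be the longer of the two contacts at the saddle point, since it forms at a tertiary carbon. It thought that the oxygen-carbon interaction would be the weaker partner in the forming ring. The forecaster assumed that an unactivated alkene would take up the polar three-atom partner without catalysis over an accessible barrier. A barrier counted from the complex should have the lost translational and rotational freedom already paid for. The same unactivated alkene should leave the transition state moderately advanced. The forecaster concluded that the transition state would be central.

In the calculation, the saddle point shows a single imaginary frequency of 362i cm-1. The optimised structure has C9-C3 measuring 2.19 Å at the transition state. The forecast of 2.20 Å for C9-C3 came out 0.01 Å too long, which counts as a hit. At the oxygen end of the forming ring stands O8-C4 measuring 2.35 Å. The forecast of 2.50 Å for O8-C4 came out 0.15 Å too long, which counts as a hit. Of the stretching of the two forming bonds in the imaginary mode, C9-C3 makes up 65%. The ring itself has C9-C3 measuring 1.54 Å at the product end of the path and O8-C4 measuring 1.45 Å.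

How far have the bonds come at the saddle point? By bond order is meant the Wiberg bond order in the IAO basis, by charge the IAO charge, at B3LYP-D3(BJ)/def2-SVP. The transition state carries C9-C3 with a bond order of 0.39 at the transition state and O8-C4 with a bond order of 0.23. Inside the partners, the same geometry has C9-S5 with a bond order of 1.31, C3-C4 with a bond order of 1.52 and S5-O8 with a bond order of 1.14. C9-C3 stands at 39% of its change in bond order, and O8-C4 stands at 25% of its change in bond order. The two forming bonds have made 32% of their change in bond order on average. The calculation assigns this structure a synchronicity of 0.77 at the transition state. The blind forecast that the transition state would be central does not hold: the saddle point is early.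

A further question concerns the electrons that pass between the two molecules. Taken apart, the molecules have the HOMO of partner A at -6.7 eV at B3LYP-D3(BJ)/def2-SVP and the LUMO of partner A at -1.9 eV at B3LYP-D3(BJ)/def2-SVP. For the alkene, the corresponding values are the HOMO of partner B at -6.7 eV at B3LYP-D3(BJ)/def2-SVP and the LUMO of partner B at 0.5 eV at B3LYP-D3(BJ)/def2-SVP. The gap from the HOMO of partner A to the LUMO of partner B at B3LYP-D3(BJ)/def2-SVP, 7.1 eV, is larger than the gap from the HOMO of partner B to the LUMO of partner A at B3LYP-D3(BJ)/def2-SVP, 4.8 eV. At the saddle point, partner A has taken up 0.12 e of charge at the transition state, and partner B has given up 0.12 e of charge at the transition state.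

Energies come next. Energies are given in free energy (harmonic, 1 M) at ωB97M-V/def2-TZVP//B3LYP-D3(BJ)/def2-SVP in the gas phase, unless something else is named, and a barrier is counted from the complex of the two partners. The cost of reshaping each partner is one part of the account. The electronic distortion energy of partner B at B3LYP-D3(BJ)/def2-SVP in the gas phase, 7.9 kcal/mol, is smaller than that of partner A, 13.3 kcal/mol. The other part is the contact of the two partners, with an electronic interaction energy of -14.7 kcal/mol between the two distorted partners at the transition state at B3LYP-D3(BJ)/def2-SVP in the gas phase. The step as a whole carries a -24.9 kcal/mol reaction energy in free energy (harmonic, 1 M) between the minima at the two ends of the path at ωB97M-V/def2-TZVP//B3LYP-D3(BJ)/def2-SVP in the gas phase. The height of the saddle point in free energy remains to be stated. On the geometries optimised at B3LYP-D3(BJ)/def2-SVP, the saddle point's and those of the minima on both sides, the barrier in free energy (harmonic, 1 M) above the complex of the two partners in the gas phase comes to 17.4 kcal/mol at B3LYP-D3(BJ)/def2-SVP, 18.7 kcal/mol at M06-2X/6-31G(d), 21.2 kcal/mol at PBE0-D3(BJ)/def2-TZVP, 26.5 kcal/mol at ωB97X-D/def2-TZVP and 24.4 kcal/mol at ωB97M-V/def2-TZVP. The blind forecast of 24.0 kcal/mol for the barrier in free energy (harmonic, 1 M) above the complex of the two partners at ωB97M-V/def2-TZVP//B3LYP-D3(BJ)/def2-SVP in the gas phase came out 0.4 kcal/mol too low, which counts as a hit.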